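The reaction as drawn is `O(c1cc(c(-c2ccccc2)c(OC)c1OC)[C:6](c1ccc(OC)cc1)=[CH2:9])C.C[C:4](C)C>>c1(OC)c(c(cc([C:6]([CH2:9][C:4](C)(C)C)c2ccc(cc2)OC)c1-c1ccccc1)OC)OC`. C6, one of the two alkene carbons of the substrate, carries two aryl rings: one with a single methoxy group opposite the point of attachment, the other with three methoxy groups and a phenyl group, the phenyl group standing on the ring carbon next to the one bonded to C6. C9, the other alkene carbon, is a methylene end with two hydrogens and no other substituent. C4, the radical centre of the tert-butyl radical, bears three methyl groups.

The change drawn is an attack of a carbon radical on the unsubstituted end of a vinyl arene.

One bond forms, C9-C4, and none breaks as drawn. C9-C6 falls to a single bond, and in the product the radical centre is drawn on C6, which keeps both aryl rings, while C9 carries the tert-butyl group.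

How long is the forming bond at the saddle point, and how long is C9-C6 there? The optimised structures show C9-C4 of length 2.36 Å in the transition structure and C9-C4 measuring 1.55 Å at the end of the path. The double bond of the substrate appears across the three structures as C9-C6 measuring 1.33 Å at the path's reactant end, C9-C6 measuring 1.36 Å at the transition state and C9-C6 measuring 1.50 Å in the path's last minimum.

Then the energies: how high is the barrier, and what is the reaction energy? For these, numbers mean gas-phase free energy (low modes treated after Grimme, at 298 K and 1 atm), counted from the two partners' complex. Energies and structures rest on OrbMol v2, a neural network potential. This addition has a barrier of 6.4 kcal/mol. For the step as drawn, the computation returns a -24.8 kcal/mol reaction energy, from one end of the path to the other. A single arrangement and conformer of the partners was followed, and a lower one is not ruled out. The potential was fitted to ωB97M-V in def2-TZVPD.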